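`c1(C[N:5]2CCC3(CC2)NC(=NO3)c2sccn2)ncccc1.C[CH2:7][Br:1]`

What does it cost the substrate to bond its ring nitrogen N5 to C7 of the bromoethane and push bromide off?

Drawn out, so I can read it cold next time: `c1(C[N:5]2CCC3(CC2)NC(=NO3)c2sccn2)ncccc1.C[CH2:7][Br:1]>>C[CH2:7][N@+:5]1(Cc2ccccn2)CC[C@]2(CC1)NC(c1nccs1)=NO2.[Br-:1]`

The change drawn is a halide displacement at carbon by a tertiary amine.

Reading the structures: two bonds change, N5-C7 forms and C7-Br1 breaks. N5 has three carbon neighbours, two ring methylenes and the methylene carrying the pyridine. Its ring shares one carbon with a second ring, and that second ring carries the thiazole. None of those other nitrogens takes part in the drawn step. C7 carries a methyl group, two hydrogens and Br1. In the product, N5 bears four carbons and a formal positive charge, and bromide stands alone.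

So the open questions are these. How long are the two bonds at the saddle point? How straight is the line through N5, C7 and Br1? How much bond order does each bond carry there? Which partner gives up electrons?

Lengths first. The bromoethane has C7-Br1 at 1.96 Å at the start of the path, and on the other side the product has an N5-C7 distance of 1.52 Å at the product end of the path. Between these two pictures, the calculation finds lengths of 2.00 Å for N5-C7 and 2.53 Å for C7-Br1 at the transition state.

The same optimised structure shows an angle N5-C7-Br1 of 162° at the saddle.

Now the bonding, with a note to self on terms: charges and Wiberg bond orders are from GFN2-xTB. Both bonds show up in the numbers, with a bond order of 0.35 for N5-C7 in the transition structure and a bond order of 0.53 for C7-Br1.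

Which way does charge go between the partners? On the amine side, the substrate has given up charge at the transition state. On the halide side, the bromoethane has taken up charge at the saddle point.

That leaves the question I opened with, the energy.

The neural network potential OrbMol v2 supplied both geometries and energies.

For these notes, gas-phase free energy (298 K, 1 atm, low modes after Grimme) is meant, measured from the separated molecules, unless noted. For this step the calculation gives a barrier of 38.0 kcal/mol. The path was followed from one starting conformer. The potential stands in for ωB97M-V with def2-TZVPD.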